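`CC(C)(C)O[C:3]1=[CH:4][CH2:1][S:9](=O)(=O)[C@@H:5]1C`

The question: how high is the barrier of this step, and how far does that number differ from level to level?

The reactant is a five-membered ring of C3, C4, C1, S9 and C5. S9 carries two oxo oxygen atoms and is bonded to the methylene carbon C1 and to C5. C5 bears a methyl group and one hydrogen, and it is joined to C3. C3 bears the tert-butoxy group and is double-bonded to C4, a ring carbon with one hydrogen. The step as drawn is `CC(C)(C)O[C:3]1=[CH:4][CH2:1][S:9](=O)(=O)[C@@H:5]1C>>CC(C)(C)O/[C:3](=[CH:5]/C)[CH:4]=[CH2:1].O=[S:9]=O`.

As drawn, from left to right, this step is a cheletropic loss of sulfur dioxide from a 3-sulfolene to a diene.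

Reading the two sides, C5-S9 and C1-S9 break, and S9 leaves with its two oxygen atoms. C3-C4 drops to a single bond, while C5-C3 and C4-C1 each rise to a double bond. In the open chain, the tert-butoxy group stays on C3, the methyl group stays on C5, and C1 is a terminal methylene.

The saddle point and the minima on both sides were optimised at B3LYP-D3(BJ)/def2-SVP in the gas phase. Every other level here is a single point on those structures. What, then, is the barrier at each level? What is the reaction energy at each? And how far does each barrier lie from the one at the level of the optimisation?

Energies are given in electronic energy at B3LYP-D3(BJ)/def2-SVP in the gas phase, unless something else is named, and a barrier is counted from the reactant at its lowest located minimum. For the optimised structures themselves, the calculation gives a barrier in electronic energy above the reactant at its lowest located minimum at B3LYP-D3(BJ)/def2-SVP in the gas phase that comes to 21.8 kcal/mol. A change of basis set comes next, with a barrier in electronic energy above the reactant at its lowest located minimum at B3LYP/6-31G(d)//B3LYP-D3(BJ)/def2-SVP in the gas phase that comes to 25.6 kcal/mol. The following single point yields a barrier in electronic energy above the reactant at its lowest located minimum at B3LYP-D3(BJ)/6-31G(d)//B3LYP-D3(BJ)/def2-SVP in the gas phase that comes to 24.6 kcal/mol. Back on the basis set of the optimisation, a change of functional brings a barrier in electronic energy above the reactant at its lowest located minimum at PBE0-D3(BJ)/def2-SVP//B3LYP-D3(BJ)/def2-SVP in the gas phase that comes to 29.5 kcal/mol. The last single point yields a barrier in electronic energy above the reactant at its lowest located minimum at PBE0-D3(BJ)/def2-TZVP//B3LYP-D3(BJ)/def2-SVP in the gas phase that comes to 35.4 kcal/mol.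

Now the reaction energies, taken level by level in that order. The level of the optimisation has a reaction energy of 11.8 kcal/mol in electronic energy between the separate, relaxed molecules of the two sides at B3LYP-D3(BJ)/def2-SVP in the gas phase. The next single point has a reaction energy of 8.0 kcal/mol in electronic energy between the separate, relaxed molecules of the two sides at B3LYP/6-31G(d)//B3LYP-D3(BJ)/def2-SVP in the gas phase. After it stands a reaction energy of 15.0 kcal/mol in electronic energy between the separate, relaxed molecules of the two sides at B3LYP-D3(BJ)/6-31G(d)//B3LYP-D3(BJ)/def2-SVP in the gas phase. The change of functional brings a reaction energy of 23.4 kcal/mol in electronic energy between the separate, relaxed molecules of the two sides at PBE0-D3(BJ)/def2-SVP//B3LYP-D3(BJ)/def2-SVP in the gas phase. The final single point has a reaction energy of 28.2 kcal/mol in electronic energy between the separate, relaxed molecules of the two sides at PBE0-D3(BJ)/def2-TZVP//B3LYP-D3(BJ)/def2-SVP in the gas phase.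

That leaves the distance of each barrier from the level of the optimisation, in the order used above. To begin with, going from B3LYP-D3(BJ)/def2-SVP to B3LYP/6-31G(d)//B3LYP-D3(BJ)/def2-SVP, in electronic energy in the gas phase, raises the barrier, counted from the reactant at its lowest located minimum, by 3.8 kcal/mol. For the next single point, going from B3LYP-D3(BJ)/def2-SVP to B3LYP-D3(BJ)/6-31G(d)//B3LYP-D3(BJ)/def2-SVP, in electronic energy in the gas phase, raises the barrier, counted from the reactant at its lowest located minimum, by 2.8 kcal/mol. With the change of functional, going from B3LYP-D3(BJ)/def2-SVP to PBE0-D3(BJ)/def2-SVP//B3LYP-D3(BJ)/def2-SVP, in electronic energy in the gas phase, raises the barrier, counted from the reactant at its lowest located minimum, by 7.7 kcal/mol. Finally, going from B3LYP-D3(BJ)/def2-SVP to PBE0-D3(BJ)/def2-TZVP//B3LYP-D3(BJ)/def2-SVP, in electronic energy in the gas phase, raises the barrier, counted from the reactant at its lowest located minimum, by 13.6 kcal/mol. Outside that comparison, ωB97M-V/def2-TZVP, which benchmarks usually find more accurate, gives this step a barrier of 37.7 kcal/mol and a reaction energy of +20.8 kcal/mol on the same geometries.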